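`C[C@H:2]1[O:4][C@H:1]1CO`

Look at what sits on the two ring carbons as you read this step: a methyl group and the hydrogen H2 on C2, a hydroxymethyl group and one hydrogen on C1: `C[C@H:2]1[O:4][C@H:1]1CO>>C[C-:2]=[O+:4][CH2:1]CO`. Its class: steps of two public data sets, computed anew, in which bonds between the same elements form, break and change their order in the same pattern.

What is the reactant? You are looking at an epoxide, with C1, C2 and O4 joined in a ring of three atoms. O4 bears nothing beyond its two ring carbons, and C1 and C2 are both stereocentres as drawn. The hydroxyl group at the end of the side chain on C1 is drawn the same on both sides of the arrow, and so is the methyl group on C2.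

Which bonds change? You count two that break, one that forms and one that changes its order. Start at C2, the carbon with the methyl group. H2 leaves this carbon, so C2-H2 breaks. Where does H2 end up? On C1, the neighbouring ring carbon, where C1-H2 forms. C2-C1 breaks as well, and that opens the ring. C2-O4 rises to a double bond.

What is new in the product? You now have an open chain. C2 bears the methyl group and a formal negative charge, and its only other bond is the double bond to O4. O4 bears a formal positive charge. C1 bears two hydrogens, the former H2 among them, beside the hydroxymethyl group, and it is a stereocentre no longer.

Counted from the minimum at the reactant end of the path: electronic energies, gas phase, geometries from B3LYP-D3(BJ)/def2-SVP throughout. Between M06-2X/def2-TZVP and ωB97M-V/def2-TZVP this step's barrier moves by -1.5 kcal/mol: from 79.7 kcal/mol to 78.2 kcal/mol. Eight of ten of the 223 steps of its class computed alike show a move between -2.2 kcal/mol and -0.2 kcal/mol, with a median of -0.8 kcal/mol: this step lies inside that span. For a next step of this class computed alike: add the class's median to the barrier at M06-2X/def2-TZVP and allow for 1.4 kcal/mol: in eight of ten or more of these steps the sum lay that near the barrier at ωB97M-V/def2-TZVP. For this step too the sum came within the allowance: 78.9 kcal/mol, 0.7 kcal/mol from its barrier at ωB97M-V/def2-TZVP; taken as it is, the barrier at M06-2X/def2-TZVP misses that at ωB97M-V/def2-TZVP by 1.5 kcal/mol; this step is itself among the 223 steps counted.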